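`COC(=O)[N-:1][N+:6](C)=[CH2:5].Fc1cccc([C:2]#[CH:9])c1>>COC(=O)[N:1]1[N:6](C)[CH2:5][CH:9]=[C:2]1c1cccc(F)c1`

`C[N+:6](=[CH2:5])[N-:1]C(=O)C(F)(F)F.Fc1cccc([C:2]#[CH:9])c1>>C[N:6]1[CH2:5][CH:9]=[C:2](c2cccc(F)c2)[N:1]1C(=O)C(F)(F)F`

One class holds both reactions shown: taken from left to right as drawn, either one is a 1,3-dipolar cycloaddition of an azomethine imine to an alkyne.

A single group separates the two reactions: the methoxy group on the carbonyl carbon of the methoxy member is a trifluoromethyl group in the trifluoromethyl member. On the left-hand side of each reaction stand two molecules. One is the azomethine imine, in which N6 carries the positive formal charge, a methyl group and a double bond to the methylene carbon C5, while N1, bonded to N6, carries the negative formal charge and the acyl group. The other, the same in both reactions, is the alkyne, with C9 as its terminal carbon, bearing hydrogen, and C2 as its internal carbon, bearing a meta-fluorophenyl ring. On the right-hand side stands one molecule with a five-membered ring of N1, N6, C5, C9 and C2, and neither nitrogen carries a formal charge. Two bonds are new there: C5-C9 forms, and N1-C2 forms. C5-N6 drops to a single bond, and C9-C2, triple on the left-hand side, is a double bond on the right-hand side. No bond is gone altogether. The changed group sits in the same place on both sides. It is bonded to the carbonyl carbon, and this carbon is bonded to N1, so the carbonyl carbon stands next to an atom whose bonds change and the changed group one atom further off.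

Neither the kind of energy nor the level changes: each number is an electronic reaction energy at B3LYP-D3(BJ)/def2-SVP; reactants and products keep their gas-phase structures, and the solvent model is applied to these in a single-point calculation; right-hand side less left-hand side, taken between the separate, relaxed molecules of the two sides: that is either member's reaction energy; reaction energies are ranked with their signs, the more negative being the lower, and not ranked at 1.0 kcal/mol or less apart. Taken in the gas phase, the reaction energy is -66.3 kcal/mol in the methoxy member's case and -59.7 kcal/mol in the trifluoromethyl member's: the methoxy member is lower in reaction energy by 6.6 kcal/mol. The methoxy member's reaction energy in a conductor-like polarizable continuum model of acetonitrile amounts to -61.1 kcal/mol, the trifluoromethyl member's to -54.2 kcal/mol: a difference of 6.9 kcal/mol, and the methoxy member lies lower. The difference, the trifluoromethyl member's reaction energy less the methoxy member's, is itself a reaction energy: that of a formal exchange, the trifluoromethyl member's reaction run forwards and the methoxy member's run backwards. Between the gas phase and the conductor-like model of acetonitrile the shifts in reaction energy are +5.2 kcal/mol for the methoxy member, +5.5 kcal/mol for the trifluoromethyl member; with its sign, the difference is +6.6 kcal/mol before and +6.9 kcal/mol after the change, 0.3 kcal/mol apart. In this class, where 263 pairs of 257 reactions are counted, signs aside, the median is 5.7 kcal/mol for a reaction energy's shift and 0.6 kcal/mol for a difference's change, and 1.3 kcal/mol bounds the change in eight pairs out of ten; for the 197 pairs that can be ranked in the gas phase, the ranking in the conductor-like model of acetonitrile is the same in 179, reversed in none and too close to call in 18; this pair is one of the pairs counted for the class. On a further pair from this class, the difference in the conductor-like model of acetonitrile can be put equal to the one in the gas phase, a rule that is off by 1.3 kcal/mol or less eight times out of ten; the ranking is kept in 179 of 197 ranked pairs; one reaction energy alone shifts by 5.7 kcal/mol in the median, at least double the 0.6 kcal/mol of a difference; what is measured is the change of medium, not the error of the continuum model. The rule, applied to this pair, misses by 0.3 kcal/mol, within the 1.3 kcal/mol allowed; the ranking is the same both times: the methoxy member lies lower in the gas phase and in the conductor-like model of acetonitrile.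

How often such an estimate holds was counted on some computed cases of the class; for further cases it may hold less often.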